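`Fc1cccc([C:9]2=[C:4](Cl)[CH2:2][C:7](=[O:5])[CH2:1]2)c1`

Note to self, groups off the drawing: the ketone carbon C7 carries O5 and stands between two methylene carbons, C1 and C2, in the five-membered ring of `[O:5]=[C:7]1[CH2:2][C:4](Cl)=[C:9](c2cccc(F)c2)[CH2:1]1`. The ring neighbour of C2 on the far side is C4, which bears chlorine. The ring neighbour of C1 on the far side is C9, which bears a meta-fluorophenyl ring, and C4 and C9 share the ring's double bond. The whole step as drawn: `Fc1cccc([C:9]2=[C:4](Cl)[CH2:2][C:7](=[O:5])[CH2:1]2)c1>>[O+:5]#[C-:7].Fc1cccc([C:9]([C:4](Cl)=[CH2:2])=[CH2:1])c1`. The step drawn here, read from left to right, is a cheletropic loss of carbon monoxide from a cyclic ketone to a diene.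

One molecule stands on the left, the ketone with both its substituents. Two stand on the right: carbon monoxide, `[C-:7]#[O+:5]`, and the open-chain diene, `[CH2:2]=[C:4](Cl)[C:9](=[CH2:1])c1cccc(F)c1`. The carbon monoxide is made of C7 and O5 alone, drawn with a triple bond, a formal plus on O5 and a formal minus on C7. Two bonds break, C2-C7 and C1-C7, and the ring is open at C7. No new bond links atoms that were apart on the left. Within the four carbons left behind, C2-C4 rises to a double bond and C9-C1 rises to a double bond, while C4-C9 drops to a single bond. C1 and C2 are the methylene ends of the diene, each with its two hydrogens, and C4 and C9 are its inner pair.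

Both levels are run on one set of geometries, from B3LYP-D3(BJ)/def2-SVP; electronic energies in the gas phase are used throughout; each reaction energy is taken between the separate, relaxed molecules of the two sides. For this step the calculation gives a reaction energy of 32.6 kcal/mol at B3LYP-D3(BJ)/def2-SVP and of 25.6 kcal/mol at B3LYP-D3(BJ)/def2-TZVP: a shift of -7.0 kcal/mol. In this class, with 454 steps counted, the median shift is -6.3 kcal/mol and eight of ten fall between -6.9 kcal/mol and -5.6 kcal/mol; among those counted, this step lies under that span. On a further step of the class, the reaction energy at B3LYP-D3(BJ)/def2-TZVP is estimated as the one at B3LYP-D3(BJ)/def2-SVP less 6.3 kcal/mol, usually to within 0.7 kcal/mol, that span's farthest reach from its median; what the margin covers is the shift's spread among the counted steps, not the error of either level. Worked on this step, 32.6 kcal/mol less 6.3 kcal/mol makes 26.3 kcal/mol, where B3LYP-D3(BJ)/def2-TZVP gives 25.6 kcal/mol; 0.7 kcal/mol apart, inside the margin; a step beyond the span's end nearer the median can still lie inside the margin, which is the span's longer side.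

How often such an estimate holds was counted on some computed cases of the class; for further cases it may hold less often.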